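Where on its path does the saddle point of the step `C[C@H:7]1[CH:4]=[C:9](c2ncco2)[CH2:6][S:1]1(=O)=O>>C/[CH:7]=[CH:4]\[C:9](c1ncco1)=[CH2:6].O=[S:1]=O` lie, and how does that place it among the steps of its class?

Two bonds have to be broken, C7-S1 and C6-S1, and both of them are bonds to the one sulfur atom. No new link between atoms is drawn anywhere in the step; what else changes is bond order. Three carbon-carbon bonds change along the chain C7, C4, C9, C6: C7-C4 rises to a double bond, C9-C6 rises to a double bond, and C4-C9 drops to a single bond. The step drawn here, read from left to right, is a cheletropic loss of sulfur dioxide from a 3-sulfolene to a diene.

The reactant, with its labels, is `C[C@H:7]1[CH:4]=[C:9](c2ncco2)[CH2:6][S:1]1(=O)=O`. Its ring has five members, S1, C7, C4, C9 and C6, and S1 carries two doubly bonded oxygen atoms beside its two ring carbons. The one carbon-carbon double bond of the ring is C4-C9. The two carbons attached to S1 are unlike as drawn. C7 bears a methyl group and one hydrogen and is the stereocentre of the molecule; C6 is a methylene carbon with two hydrogens and no further group. C4 carries one hydrogen. C9 carries an oxazole ring, joined through the carbon that stands between the nitrogen and the oxygen of that ring. The oxazole ring thus stands on an inner carbon of the chain, with C6 on one side of it and C4 on the other, and the methyl group stands on the outer carbon C7 at the other end.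

The products are sulfur dioxide, `O=[S:1]=O`, which holds S1 and its two oxygens, and the open-chain diene `C/[CH:7]=[CH:4]\[C:9](c1ncco1)=[CH2:6]`. In the diene the double bonds are C7-C4 and C9-C6, joined by the single bond C4-C9. C6 is a methylene end, C7 carries the methyl group and one hydrogen, and the C7-C4 double bond is drawn Z, with the methyl group and C9 on one side. The oxazole ring stands unchanged on C9. How much of all this change has taken place at the saddle point?

Counted from the minimum at the reactant end of the path, the energies are electronic, at B3LYP-D3(BJ)/def2-SVP in the gas phase; how far a bond has come is measured by the share made of its change in Wiberg bond order from end to end of the path. The step has a barrier of 22.5 kcal/mol and a reaction energy of +2.7 kcal/mol. The saddle point has C7-S1 at 2.51 Å (bond order 0.24) and C6-S1 at 2.19 Å (bond order 0.42). The 408 steps of its class, computed alike, have a median of 54% for how far the two breaking bonds have come at the saddle point, and eight of ten lie between 50% and 58%; here it is 56% on the mean: this step lies inside that span. Of these steps the half with a reaction energy of +1.1 kcal/mol or under has its saddle points at a median of 54%, the other half at 55%: within a point of each other: in this class the two halves do not part; this step is of the half with the higher reaction energies. Its class beside two others computed alike, in the order of their median reaction energies; each gives that median and the median of how far the bonds have come at the saddle points: 57 steps of the kind a 1,3-dipolar cycloaddition of an azomethine imine to an alkyne: -58.7 kcal/mol, 24%; 94 steps of the kind a six-electron ring closure of a dienylketene to a cyclohexa-2,4-dienone: -28.2 kcal/mol, 28%; this step's own class, 408 steps: +1.1 kcal/mol, 54%. Within 4 points of the median of this step's class: there lie eight of ten or more of its steps, and so much a next step of the class has to allow for. A basis as small as def2-SVP describes oxidised sulfur poorly. With the geometries unchanged, a better level, ωB97M-V/def2-TZVP, gives this step a barrier of 37.6 kcal/mol and a reaction energy of +14.6 kcal/mol. At ωB97M-V/def2-TZVP the median reaction energy for this step's class would be about +14 kcal/mol in place of +1.1 kcal/mol.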